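The bonds to make and to break go by their atom labels in `c1ccc([N-:6][N+:1]#[CH:7])cc1.c1coc([C:4]#[N:5])n1>>c1ccc(-[n:6]2[n:1][cH:7][n:5][c:4]2-c2ncco2)cc1`.

The step drawn here, read from left to right, is a 1,3-dipolar cycloaddition of a nitrile imine to a nitrile.

Two bonds have to be made, C7-N5 and N6-C4, and no sigma bond of the two starting molecules breaks. The nitrile imine is an open chain of three atoms, C7, N1 and N6. C7 carries a hydrogen and is triply bonded to N1. N1 carries the formal positive charge and is joined to N6. N6 carries the formal negative charge and a phenyl ring. The other partner is an oxazole, a five-membered ring with one oxygen and one nitrogen. The ring carbon between those two atoms bears the cyano group, with C4 as its carbon and N5 as its nitrogen. N5 has no partner but C4, through a triple bond.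

The product is a single neutral molecule, a triazole, whose five-membered ring runs N6, N1, C7, N5, C4 and closes back onto N6. The new bond C7-N5 joins the hydrogen-bearing carbon to the nitrogen of the old cyano group. The new bond N6-C4 joins the phenyl-bearing nitrogen to the carbon of that group. C4 now stands between N5, N6 and the oxazole ring. C7-N1 and N5-C4, both triple on the starting side, are drawn as ring bonds on the product side. N1 and N6 carry no formal charge there.

The comparison is of electronic energies in the gas phase; one set of geometries, optimised at B3LYP-D3(BJ)/def2-SVP, serves both levels; a reaction energy is the difference between the separate, relaxed molecules of the two sides.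

At M06-2X/def2-TZVP this step's reaction energy is -82.4 kcal/mol; at ωB97M-V/def2-TZVP it is -85.8 kcal/mol: the reaction energy shifts by -3.4 kcal/mol.

In this class, with 63 steps counted, the shift has its median at -2.6 kcal/mol; -3.4 kcal/mol to -1.9 kcal/mol holds eight of ten; among those counted, this step lies at the lower end of that span.

For a further step of this class, the estimate of the reaction energy at ωB97M-V/def2-TZVP is the value at M06-2X/def2-TZVP less 2.6 kcal/mol, with a margin of 0.8 kcal/mol, as far as that span reaches from the median; that margin is on the change of level alone.

This step by the rule: -82.4 kcal/mol less 2.6 kcal/mol comes to -85.0 kcal/mol; the value computed at ωB97M-V/def2-TZVP is -85.8 kcal/mol; 0.8 kcal/mol apart, inside the margin.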